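Two bonds have to be made in `CC(=O)[CH:6]=[N+:4]=[N-:1].CC(C)C[C:5]#[CH:9]>>CC(=O)[C@@H:6]1[N:4]=[N:1][CH:9]=[C:5]1CC(C)C`: C6-C5 and N1-C9. Among the bonds already present, C6-N4 drops to a single bond and C5-C9 goes from a triple bond to a double bond. The step drawn here, read from left to right, is a 1,3-dipolar cycloaddition of a diazo compound to an alkyne. In the diazo compound, C6 carries the acetyl group and one hydrogen, and N4 stands between C6 and the terminal atom N1. In the alkyne, C9 is the terminal carbon with its hydrogen, and C5 carries the isobutyl group. The new bond C6-C5 joins C6 to the substituted alkyne carbon, and the new bond N1-C9 joins the terminal nitrogen to the terminal alkyne carbon, so a ring closes: C6, N4, N1, C9 and C5 make up the five-membered ring of the product, with the acetyl group on C6 and the isobutyl group on C5.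

The saddle point and the minima on both sides were optimised at B3LYP-D3(BJ)/def2-SVP. At the saddle point the reacting atoms form a ring of five atoms, and the carbonyl group on C6 is s-trans, its oxygen on the side of its bond to C6 away from the double bond C6-N4. How high is the climb to this saddle point, and what energy belongs to the whole step? And how far do these two numbers differ when the geometries stay as they are and the energies are evaluated at other levels?

Unless something else is named, an energy here is an electronic energy at B3LYP-D3(BJ)/def2-SVP in the gas phase and a barrier is counted from the separated molecules. For the pairing of the two molecules as drawn, the calculation gives a barrier of 14.1 kcal/mol at B3LYP-D3(BJ)/def2-SVP in the gas phase, in electronic energy, above the separated molecules. The whole step comes with a -48.0 kcal/mol reaction energy at B3LYP-D3(BJ)/def2-SVP in the gas phase, in electronic energy, between the separate, relaxed molecules of the two sides.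

The first single point changes the basis set and keeps the rest of the level's name. The saddle point then stands at a barrier of 12.4 kcal/mol at B3LYP-D3(BJ)/6-31G(d)//B3LYP-D3(BJ)/def2-SVP in the gas phase, in electronic energy, above the separated molecules. For the whole step this single point yields a -51.0 kcal/mol reaction energy at B3LYP-D3(BJ)/6-31G(d)//B3LYP-D3(BJ)/def2-SVP in the gas phase, in electronic energy, between the separate, relaxed molecules of the two sides. With B3LYP-D3(BJ)/def2-SVP as the reference, B3LYP-D3(BJ)/6-31G(d)//B3LYP-D3(BJ)/def2-SVP gives a barrier, counted from the separated molecules, that is 1.7 kcal/mol lower, in electronic energy in the gas phase.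

The second single point changes both parts of the name. Here the saddle point stands at a barrier of 16.7 kcal/mol at PBE0-D3(BJ)/def2-TZVP//B3LYP-D3(BJ)/def2-SVP in the gas phase, in electronic energy, above the separated molecules. For the whole step this single point yields a -51.5 kcal/mol reaction energy at PBE0-D3(BJ)/def2-TZVP//B3LYP-D3(BJ)/def2-SVP in the gas phase, in electronic energy, between the separate, relaxed molecules of the two sides. With B3LYP-D3(BJ)/def2-SVP as the reference, PBE0-D3(BJ)/def2-TZVP//B3LYP-D3(BJ)/def2-SVP gives a barrier, counted from the separated molecules, that is 2.6 kcal/mol higher, in electronic energy in the gas phase.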